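What sits at the reacting atoms, straight from the drawing: `COC(OC)/[CH:1]=[CH:2]/[CH2:7][N+:6](C)(C)[O-:3]>>COC(OC)[C@@H:1]([CH:2]=[CH2:7])[O:3][N:6](C)C`.

The step drawn here, read from left to right, is a [2,3]-Meisenheimer rearrangement of an allylic amine oxide.

Left side: an open-chain molecule with two formal charges. C1 carries the dimethoxymethyl group and shares a double bond, drawn trans, with C2. C7 is a methylene carbon bonded to N6. N6 bears two methyl groups and the formal plus charge, and O3 on N6 bears the formal minus charge.

Right side: a neutral open-chain molecule with no formal charge on any atom. O3 now stands between C1 and the dimethylamino nitrogen N6. C1 is a stereocentre, drawn with one configuration; the reactant has none. C2 and C7 make up a vinyl group, with a methylene end at C7.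

New on the product side is C1-O3, a carbon-oxygen bond that forms between the oxide oxygen and an alkene carbon. Gone is C7-N6, the carbon-nitrogen bond, which breaks. C1 lies two bonds from C7 along the chain, so the carbon that takes the oxygen is a different carbon from the one that loses the nitrogen. Along that three-carbon chain, C1-C2 drops to a single bond and C2-C7 rises to a double bond.

Energies, geometries and harmonic frequencies alike come from B3LYP-D3(BJ)/def2-SVP, gas phase; throughout this class one molecule becomes another; each reaction energy is the difference between the reactant and the product, each at its lowest located minimum: what the product side has, less what the reactant side has; free energies are for ideal gases at 298.15 K, each species at 1 atm; the entropy term of a correction is minus that temperature times the change of entropy, so a loss of entropy gives it a plus sign.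

This step's reaction energy is -16.9 kcal/mol in electronic energy and -18.7 kcal/mol in free energy: a correction of -1.8 kcal/mol.

The number of molecules stays the same, so translation and nearly all rotation carry over: the entropy term alone comes to -1.2 kcal/mol; beside the entropy term stands -0.6 kcal/mol of zero-point energy and thermal enthalpy.

Class aside, over 17,607 computed steps in which one molecule becomes another, none larger than 26 non-hydrogen atoms, the corrections have their median at +0.1 kcal/mol; -1.6 kcal/mol to +3.1 kcal/mol holds four in five; so the rule by the count of molecules reads, for a step of no known class: its electronic reaction energy unchanged, with 3.0 kcal/mol as the margin.

For the 91 steps counted in this class alone the correction has a median of -1.8 kcal/mol and spans -2.5 kcal/mol to -1.0 kcal/mol in four cases of five; this step's own correction lies inside that range.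

For a further step of the class: take 1.8 kcal/mol off its electronic reaction energy to obtain the one in free energy; margin 0.8 kcal/mol, that range's farthest reach from its median, which covers at least four in five of the counted steps; both margins are on the correction between the two kinds of energy, neither on the level's own error.

On this step the rule by the count of molecules adds nothing: -16.9 kcal/mol against -18.7 kcal/mol computed, 1.8 kcal/mol apart, inside the count's margin of 3.0 kcal/mol.

The class's rule on this step: -16.9 kcal/mol less 1.8 kcal/mol gives -18.7 kcal/mol, which is the computed value to the tenth; the nearer estimate is the class's.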